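`O=[C:3]=[CH:5]Cl.C[C:9]1=[CH:1]C1`

A chlorine atom and a hydrogen sit on C5 of the ketene `O=[C:3]=[CH:5]Cl`, and its neighbour C3 bears the oxygen. A methyl group sits on C9 of the cyclopropene `C[C:9]1=[CH:1]C1`, and a hydrogen sits on C1. The reaction as drawn is `O=[C:3]=[CH:5]Cl.C[C:9]1=[CH:1]C1>>C[C@:9]12C[C@H:1]1[C@H:5](Cl)[C:3]2=O`. As drawn, from left to right, this step is a [2+2] cycloaddition of a ketene with an alkene to a cyclobutanone.

What does each molecule bring to the step? The ketene brings its carbon-carbon double bond, C5-C3. C3 is also doubly bonded to oxygen, so it carries two double bonds and no hydrogen. The cyclopropene brings its ring double bond, C9-C1. The third atom of that ring is a methylene carbon, joined to C9 and C1 by single bonds. It carries no label: none of the bonds that change touches it.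

Which atoms join? In the product C5 is bonded to C1, and C3 to C9. The chlorine-bearing carbon of the ketene is thus joined to the hydrogen-bearing carbon of the cyclopropene, and the carbonyl carbon to the methyl-bearing one. C5-C1 forms. C3-C9 forms. C5-C3 drops to a single bond, and C9-C1 drops to a single bond.

What is new in the product? The four-membered ring of C9, C1, C5 and C3 is new, fused to the three-membered ring along C9-C1. C9 is now a quaternary carbon with its methyl group, C1 a ring-fusion carbon with its hydrogen, C5 a ring carbon with chlorine and hydrogen, and C3 the carbonyl carbon. The structure as drawn fixes the configuration at C9, C1 and C5.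

On geometries from B3LYP-D3(BJ)/def2-SVP throughout: electronic energies in the gas phase, with barriers from the separated molecules. This step's barrier reads 8.7 kcal/mol at B3LYP-D3(BJ)/def2-SVP and 12.3 kcal/mol at B3LYP-D3(BJ)/def2-TZVP, a move by +3.6 kcal/mol. In its class, 87 steps computed alike, the same change comes to +2.9 kcal/mol in the median and to between +2.0 kcal/mol and +4.0 kcal/mol in eight of ten: this step lies inside that span. What to allow for on a next step of this class computed alike: 1.1 kcal/mol around the barrier at B3LYP-D3(BJ)/def2-SVP with the class's median added, as in eight of ten or more of these steps. On this step itself 8.7 kcal/mol with the median added gives 11.6 kcal/mol, 0.7 kcal/mol from the 12.3 kcal/mol at B3LYP-D3(BJ)/def2-TZVP: within that allowance; without the median added the miss is 3.6 kcal/mol; this step is one of the 87 steps counted.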